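What does swapping the ethyl group on the furan for a chloro group do to the barrier of its cycloaddition with the dicyano alkene?

Let us begin with the drawings. In `CC[c:9]1[cH:8][cH:6][cH:4]o1` an ethyl group sits on C9, a ring carbon next to the oxygen; in `Cl[c:9]1[cH:8][cH:6][cH:4]o1` a chloro group sits on that same carbon, and the rest of the ring is unchanged. The other molecule in both reactions is `[CH2:7]=[C:3](C#N)C#N`, with two cyano groups on C3 and a methylene end at C7. Two bonds form, C9-C3 and C4-C7, and they join the alkene to the two furan carbons beside the oxygen. In the same step C3-C7, C9-C8 and C6-C4 each drop to a single bond and C8-C6 rises to a double bond. The changed group stands directly on an atom that gains a bond.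

The forecaster reasoned that C7 would be the strongly electrophilic end of the alkene. It reasoned that an ethyl group would feed electron density into the furan and would help the ring attack C7. It argued that a chloro group would pull electron density out of the ring, and that its lone pairs would give too little back. The forecaster concluded that the ethyl furan would have the lower barrier, and it guessed how wide the gap between the two members would be.

What follows is electronic energy at ωB97M-V/def2-TZVP on geometries from B3LYP-D3(BJ)/def2-SVP in the gas phase wherever nothing else is named, with each barrier counted from the separated molecules. On the direction of the effect, the blind forecast that the ethyl member would have the lower barrier holds: the barrier in electronic energy above the separated molecules at ωB97M-V/def2-TZVP//B3LYP-D3(BJ)/def2-SVP in the gas phase for the chloro member, 12.0 kcal/mol, is higher than that for the ethyl member, 6.5 kcal/mol. The blind forecast of 2.0 kcal/mol for the gap by which the ethyl member would lie below the other, both barriers taken in electronic energy above the separated molecules at ωB97M-V/def2-TZVP//B3LYP-D3(BJ)/def2-SVP in the gas phase, came out 3.5 kcal/mol too small. Read from one member to the other, the barrier in electronic energy above the separated molecules at ωB97M-V/def2-TZVP//B3LYP-D3(BJ)/def2-SVP in the gas phase of the chloro member lies 5.5 kcal/mol above that of the ethyl member.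

Now to the transition states themselves, where the bond orders are of Wiberg's kind, in the IAO basis and the charges are IAO charges, at B3LYP-D3(BJ)/def2-SVP. The group stands on C9. The bond to ask about is C9-C3, beside the other new bond, C4-C7. At the transition state of the ethyl member, C4-C7 is further along than C9-C3, and at the transition state of the chloro member, C4-C7 is further along than C9-C3. The transition state is early in both members. Next come the overall measures of the two saddle points: the two members are about the same in the mean share of their change in bond order that the two forming bonds have made, the charge on C4, the charge on C3, the charge on C7 and the synchronicity, all at the transition state. Then the atom that carries the group: the charge on C9 at the transition state of the chloro member, 0.19 e, is more negative than that at the transition state of the ethyl member, 0.26 e.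

Each member closes to an oxygen-bridged bicycle, `CC[C@]12C=C[C@H](CC1(C#N)C#N)O2` for ethyl and `N#CC1(C#N)C[C@@H]2C=C[C@@]1(Cl)O2` for chloro. Where the step ends, the reaction energy in electronic energy between the separate, relaxed molecules of the two sides at ωB97M-V/def2-TZVP//B3LYP-D3(BJ)/def2-SVP in the gas phase for the chloro member, -14.2 kcal/mol, is higher than that for the ethyl member, -15.9 kcal/mol. A second pair of barriers stands beside these: the barrier in electronic energy above the separated molecules at B3LYP-D3(BJ)/def2-SVP in the gas phase for the chloro member, 6.1 kcal/mol, is higher than that for the ethyl member, 1.0 kcal/mol.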